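The reaction as drawn, `Fc1ccc(/[CH:8]=[CH:6]/[CH2:1][O:5][C:7](C(Cl)(Cl)Cl)=[NH:9])cc1>>Fc1ccc([C@@H:8]([NH:9][C:7](C(Cl)(Cl)Cl)=[O:5])[CH:6]=[CH2:1])cc1`, carries a para-fluorophenyl group on C8 and a trichloromethyl group on C7. In the reactant, C8 also bears one hydrogen, C6 bears one hydrogen, C1 bears two hydrogens and N9 bears one hydrogen.

As drawn, from left to right, this step is a [3,3]-sigmatropic rearrangement of an allylic imidate to an amide (the Overman type).

What is the molecule on the left? It is an imidate whose carbon C7 holds three partners: the trichloromethyl group, O5 through a single bond and N9 through a double bond. O5 links C7 to the methylene carbon C1. C1 is joined to C6, and C6 stands in a double bond to C8, the carbon with the aryl group.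

What is the molecule on the right? It is an amide. C7 still holds the trichloromethyl group, but O5 is now its carbonyl oxygen, and N9 is joined to it by a single bond. N9 keeps its hydrogen and now links C7 to C8. C8 holds four different groups: the aryl group, one hydrogen, N9 and C6. C6 and C1 make up a vinyl group with a methylene end.

Which bonds change between these two drawings? N9-C8 forms. O5-C1 breaks. In the same step, C7-O5 rises to a double bond and N9-C7 drops to a single bond. At the other end of the chain, C1-C6 rises to a double bond and C6-C8 drops to a single bond.

Which atoms take part? C1, O5, C7, N9, C8 and C6 are the reacting atoms, and at the saddle point they form a ring of six atoms. Its shape is a chair: these atoms lie roughly as in the chair form of cyclohexane, not as in its boat form.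

What do the reacting atoms bear at the two ends of that chain? C1 and C6 bear hydrogen alone. The aryl group stands on C8, with its fluorine para to C8, and the trichloromethyl group stands on C7.

A bond's progress is the share made of its change in Wiberg bond order from end to end of the path; the energies, electronic, in the gas phase, at B3LYP-D3(BJ)/def2-SVP, count from the minimum at the reactant end of the path. 28.4 kcal/mol is the barrier, -13.1 kcal/mol the reaction energy. The saddle point in numbers: N9-C8 2.27 Å (bond order 0.26) and O5-C1 2.07 Å (bond order 0.30).

At the saddle point the two forming and breaking bonds have come 46% of their way on the mean; its class, 221 steps computed alike, has a median of 44%, with eight of ten from 41% to 47%: this step lies at the upper edge of that span, within a point of its end. Of these steps the half with a reaction energy of -20.4 kcal/mol or under has its saddle points at a median of 43%, the other half at 46%: 3 points apart, the more downhill half the less far along, but step by step the tie is weak (a correlation of +0.46 between reaction energy and progress; under +0.50): in this class the two halves do not part clearly; this step is of the less downhill half. Beside two other classes computed alike, from the most downhill on, each with its median reaction energy and the median of how far the bonds have come at its saddle points: a retro-Diels-Alder loss of dinitrogen from the bicyclic adduct of an azine and an alkene, 376 steps: -35.3 kcal/mol, 39%; this step's class, 221 steps: -20.4 kcal/mol, 44%; a [2+2] cycloreversion of a 4-alkylidene beta-lactone to two ketenes, 54 steps: +24.5 kcal/mol, 57%.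

Of every 100 steps of this step's class 0 have the bond in N9-C8's place further along at the saddle point, 94 the one in O5-C1's place, and in 6 the two are level or no call can be made; in this step O5-C1 is the further along. In this step's class the bonds have come within 3 points of the class's median in eight of ten or more of the steps: so much to allow for on a next step of the class.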